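`CC(C)/[CH:6]=[S+:9]/[O-:8].Brc1ccc([C:3]#[CH:4])cc1`

Let us start with what hangs on the reacting atoms. C6 carries an isopropyl group and one hydrogen, and it is double-bonded to S9, which bears O8. C3 carries the para-bromophenyl ring, and C4, its partner in the triple bond, carries one hydrogen. We draw the step as `CC(C)/[CH:6]=[S+:9]/[O-:8].Brc1ccc([C:3]#[CH:4])cc1>>CC(C)[C@@H:6]1[S:9][O:8][CH:4]=[C:3]1c1ccc(Br)cc1`. As drawn, from left to right, this step is a 1,3-dipolar cycloaddition of a sulfine (a thiocarbonyl oxide) to an alkyne. C6-C3 and O8-C4 are the two new bonds. C6-S9 drops to a single bond, and C3-C4 drops to a double bond. The product carries a five-membered ring.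

What would we expect from these structures alone? The forecaster reasoned that the stiff pi system of the alkyne would slow the step. It expected the sulfine to be a modest dipole as well. The isopropyl group on C6 should add a small cost at the forming bond. For the energy of the whole step, the forecaster judged that the new bonds would outweigh the two pi bonds consumed. It expected the weak sulfur-oxygen bond in the ring to temper that gain. The sulfine's lost charge separation should temper it too.

Before any energy goes on the board, we agree on the bookkeeping: what follows is electronic energy at ωB97M-V/def2-TZVP on geometries from B3LYP-D3(BJ)/def2-SVP in the gas phase wherever nothing else is named, with each barrier counted from the separated molecules. For the climb to the saddle point, the calculation arrives at a barrier of 21.1 kcal/mol in electronic energy above the separated molecules at ωB97M-V/def2-TZVP//B3LYP-D3(BJ)/def2-SVP in the gas phase. The blind forecast of 18.0 kcal/mol for the barrier in electronic energy above the separated molecules at ωB97M-V/def2-TZVP//B3LYP-D3(BJ)/def2-SVP in the gas phase came out 3.1 kcal/mol too low.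

Now we move the zero. Counting from the partners once they have settled into a complex, we have a barrier of 26.8 kcal/mol in electronic energy above the complex of the two partners at ωB97M-V/def2-TZVP//B3LYP-D3(BJ)/def2-SVP in the gas phase. The distance between the two zeros can also be read on the method that produced the geometries. Counted from the complex of the two partners the barrier in electronic energy at B3LYP-D3(BJ)/def2-SVP in the gas phase is 8.4 kcal/mol higher than counted from the separated molecules. One caution: in a basis of this size each partner borrows the other's basis functions once the two are close, which lowers the complex and the transition state by a few kcal/mol against the separated molecules (basis-set superposition).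

Next we hold the geometries still and change only the method. On the geometries optimised at B3LYP-D3(BJ)/def2-SVP, the saddle point's and those of the minima on both sides, the barrier in electronic energy above the separated molecules in the gas phase comes to 9.6 kcal/mol at B3LYP-D3(BJ)/def2-SVP, 13.6 kcal/mol at M06-2X/6-31G(d), 14.6 kcal/mol at ωB97X-D/def2-SVP, 23.6 kcal/mol at ωB97X-D/def2-TZVP and 21.1 kcal/mol at ωB97M-V/def2-TZVP. Read as shifts, set against B3LYP-D3(BJ)/def2-SVP, M06-2X/6-31G(d)//B3LYP-D3(BJ)/def2-SVP raises the barrier, counted from the separated molecules, by 4.0 kcal/mol, both in electronic energy in the gas phase. In the same way, set against B3LYP-D3(BJ)/def2-SVP, ωB97X-D/def2-SVP//B3LYP-D3(BJ)/def2-SVP raises the barrier, counted from the separated molecules, by 5.0 kcal/mol, both in electronic energy in the gas phase. With the triple-zeta basis on the same functional, set against B3LYP-D3(BJ)/def2-SVP, ωB97X-D/def2-TZVP//B3LYP-D3(BJ)/def2-SVP raises the barrier, counted from the separated molecules, by 14.0 kcal/mol, both in electronic energy in the gas phase.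

Where does the step lead? The step shows a reaction energy in electronic energy between the separate, relaxed molecules of the two sides at ωB97M-V/def2-TZVP//B3LYP-D3(BJ)/def2-SVP in the gas phase that comes to -52.5 kcal/mol. The blind forecast of -35.0 kcal/mol for the reaction energy in electronic energy between the separate, relaxed molecules of the two sides at ωB97M-V/def2-TZVP//B3LYP-D3(BJ)/def2-SVP in the gas phase came out 17.5 kcal/mol too high. The path has a reaction energy in electronic energy between the minima at the two ends of the path at ωB97M-V/def2-TZVP//B3LYP-D3(BJ)/def2-SVP in the gas phase that comes to -46.8 kcal/mol. It also has a reaction energy in electronic energy between the minima at the two ends of the path at B3LYP-D3(BJ)/def2-SVP in the gas phase that comes to -57.6 kcal/mol.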